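`CO[C-:4]([CH:9]=[CH2:7])[N+:1]#[C:5]C>>CO[C:4]1=[CH:9][CH2:7][C:5](C)=[N:1]1`

`COC(OC)[C-:4]([CH:9]=[CH2:7])[N+:1]#[C:5]C>>COC(OC)[C:4]1=[CH:9][CH2:7][C:5](C)=[N:1]1`

One class holds both reactions shown: taken from left to right as drawn, either one is a 1,5-electrocyclisation of a C-vinyl nitrile ylide.

The methoxy member and the dimethoxymethyl member share one open chain on the left-hand side, running C7, C9, C4, N1, C5. C7 and C9 make up the vinyl group on C4. C4 carries the formal negative charge and N1 the formal positive charge. C5 bears a methyl group. On the right-hand side of each stands a five-membered ring without formal charges. The right-hand side has one bond that the left-hand side lacks: C5-C7 forms between the two ends of the chain and closes the ring. No atom pair loses its bond outright. C4-C9 rises to a double bond, C9-C7 drops to a single bond, and C5-N1, a triple bond on the left, is a double bond on the right. The one group that is changed is the substituent on C4. In the methoxy member it is a methoxy group, bonded through its oxygen. In the dimethoxymethyl member it is a dimethoxymethyl group, bonded through its central carbon, which bears two methoxy groups. On both sides of each reaction this group sits on C4, an atom whose bonds change, and C5 and C7 each stand two bonds away from C4.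

Two reaction energies within 1.0 kcal/mol of each other are too close to call; otherwise the more negative one is named as the lower; the reaction energies compared are electronic ones, for the gas phase; reactants and products keep the structures optimised at B3LYP-D3(BJ)/def2-SVP, at whichever level their energy is computed; either member's reaction energy is a difference between the reactant and the product, each at its lowest located minimum: right-hand side less left-hand side.

At B3LYP/def2-SVP, -44.9 kcal/mol is computed as the reaction energy of the methoxy member, -41.6 kcal/mol as that of the dimethoxymethyl member; the methoxy member's reaction energy is the lower of the two, by 3.3 kcal/mol.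

Taken at B3LYP-D3(BJ)/def2-SVP, the reaction energy is -45.8 kcal/mol in the methoxy member's case and -42.1 kcal/mol in the dimethoxymethyl member's: the methoxy member is lower in reaction energy by 3.7 kcal/mol.

Subtracting the methoxy member's reaction energy from the dimethoxymethyl member's gives the energy of a formal exchange: the dimethoxymethyl member's reaction forwards, the methoxy member's backwards.

From B3LYP/def2-SVP to B3LYP-D3(BJ)/def2-SVP, -0.9 kcal/mol is the shift of the methoxy member's reaction energy and -0.5 kcal/mol that of the dimethoxymethyl member's; the difference reads +3.3 kcal/mol at B3LYP/def2-SVP and +3.7 kcal/mol at B3LYP-D3(BJ)/def2-SVP and so changes by 0.4 kcal/mol.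

In this class, where 121 pairs of 108 reactions are counted, the median shift of a reaction energy is 0.9 kcal/mol in size, the median change of a difference 0.5 kcal/mol; eight in ten differences change by 0.9 kcal/mol or less; ranking is possible at B3LYP/def2-SVP for 87 pairs: at B3LYP-D3(BJ)/def2-SVP the ranking comes out the same in 78, opposite in none, too close to call in 9; this pair was itself counted for the class.

If a further pair from the class is to be judged, no correction is applied: the difference at B3LYP/def2-SVP is taken over at B3LYP-D3(BJ)/def2-SVP, and eight times out of ten that misses by 0.9 kcal/mol or less; the ranking is kept in 78 of 87 ranked pairs; one reaction energy alone shifts by 0.9 kcal/mol in the median, more than the 0.5 kcal/mol of a difference but short of double; agreement between the two settings is counted; the accuracy of either level is a separate matter.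

This pair's own difference changes by 0.4 kcal/mol between the two settings, within the rule's 0.9 kcal/mol; and the methoxy member keeps the lower reaction energy from B3LYP/def2-SVP to B3LYP-D3(BJ)/def2-SVP.

How often such an estimate holds was counted on some computed cases of the class; for further cases it may hold less often.

With the geometries unchanged, a better level, ωB97M-V/def2-TZVP, gives reaction energies of -54.4 kcal/mol for the methoxy member and -52.0 kcal/mol for the dimethoxymethyl member.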